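`CC(=O)[C@@]1(C)C[C@H:4]2[CH:9]=[N:2][C@@H:8]1[N:3]=[N:6]2>>CC(=O)[C@@]1(C)C[CH:4]=[CH:9][N:2]=[CH:8]1.[N:6]#[N:3]`

`CS[C@]1(C)C[C@@H:4]2[CH:9]=[N:2][C@H:8]1[N:3]=[N:6]2>>CS[C@]1(C)C[CH:4]=[CH:9][N:2]=[CH:8]1.[N:6]#[N:3]`

Read from left to right, both reactions drawn here are of one class: each is a retro-Diels-Alder loss of dinitrogen from the bridged adduct of an azine and an alkene or allene.

The cage is the same in the acetyl member and the methylthio member. Two bridgehead carbons, C4 and C8, each carry one hydrogen and are joined by three bridges of two atoms each. One bridge is C9 and N2, double-bonded to each other, with C9 on C4 and N2 on C8. The second is N3 and N6, also double-bonded, with N3 on C8 and N6 on C4. The third is a methylene group on C4 and a quaternary carbon on C8. In both reactions C4-N6 and N3-C8 break, and no new bond forms between separate atoms. N6-N3 ends as the triple bond of dinitrogen. C4-C9 rises to a double bond, C8-N2 rises to a double bond, and N2-C9 drops to a single bond. The one change is on the quaternary carbon, which has no label: beside its methyl group it holds the acetyl group in the acetyl member and the methylthio group in the methylthio member. The changed group therefore sits next to an atom that loses a bond, on a carbon whose own bonds all stay. The products are dinitrogen and a six-membered ring with one nitrogen, still carrying the changed group.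

The numbers compared are barriers at B3LYP-D3(BJ)/def2-SVP in the gas phase; a gap is called only where it is larger than 1.0 kcal/mol; both kinds of energy are computed on one set of geometries, optimised at B3LYP-D3(BJ)/def2-SVP, with the harmonic frequencies from there; for either member a barrier is the height above the reactant at its lowest located minimum; zero-point-corrected means that the zero-point energy of the harmonic vibrations is added to the electronic energy. In electronic energy the barrier is 7.9 kcal/mol for the acetyl member and 6.7 kcal/mol for the methylthio member: the methylthio member has the lower barrier, by 1.2 kcal/mol. The barriers in the zero-point-corrected energy are 5.9 kcal/mol for the acetyl member and 4.9 kcal/mol for the methylthio member; with 1.0 kcal/mol between the two, the barriers are too close to call. The acetyl member's barrier moves by -2.0 kcal/mol from electronic energy to the zero-point-corrected energy, the methylthio member's by -1.8 kcal/mol; the gap between the two, counted as the methylthio member's barrier less the acetyl member's, changes from -1.2 kcal/mol to -1.0 kcal/mol, by 0.2 kcal/mol. Over 416 counted pairs, made of 385 reactions of this class, the same change of the kind of energy moves a barrier by 1.9 kcal/mol in the median and a pair's gap by 0.1 kcal/mol, sizes without sign; eight of ten gaps move by 0.1 kcal/mol or less; 71 of the pairs have a gap that is called in electronic energy: in the zero-point-corrected energy the order is kept in 59 of these, turned round in none and too close to call in 12; this pair is one of those counted. Should a further pair of this class come up, take the gap in electronic energy as the estimate of the gap in the zero-point-corrected energy, usually to within 0.1 kcal/mol; the barriers themselves move at least twice as far: 1.9 kcal/mol in the median against 0.1 kcal/mol; these numbers leave aside how near the harmonic treatment comes to the truth. For this pair the gap's move is 0.2 kcal/mol: beyond the 0.1 kcal/mol that covers eight cases of ten; the methylthio member has the lower barrier in electronic energy; in the zero-point-corrected energy the two are too close to call.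

How often such an estimate holds was counted on some computed cases of the class; for further cases it may hold less often.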